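The question is how high the barrier of `C[C:7](=[CH2:9])[C:4](F)=[CH2:5].COC(=O)OC[CH:1]=[O:8]>>COC(=O)OC[C@H:1]1[CH2:9][C:7](C)=[C:4](F)[CH2:5][O:8]1` stands and what its transition state looks like. The forecaster could see the structures, the bonds that change, the level of theory and the medium, and it could see no number of the calculation.

As drawn, from left to right, this step is a hetero-Diels-Alder reaction of a diene with a heterodienophile. Partner A is `[CH2:9]=[C:7](C)[C:4](=[CH2:5])F`, which bears C4, C5, C7 and C9, and partner B is `COC(=O)OC[CH:1]=[O:8]`, which bears C1 and O8. In the drawn product C9 is bonded to C1 and C5 is bonded to O8, so a ring of six atoms closes through O8, C1, C9, C7, C4 and C5. C1-O8 drops to a single bond. C7-C4 rises to a double bond, while C9-C7 and C4-C5 drop to single bonds. Fluorine stays on C4 and the methyl group stays on C7, and the side chain with the carbonate group stands on C1.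

The forecaster reasoned that the aldehyde would be only weakly activated. It reasoned that the diene would carry no strong donor either. The forecaster concluded that the barrier should be that of a fairly ordinary thermal reaction of an aldehyde. Both new bonds were expected to form in a single transition state. The forecaster argued that C1 would be the electrophilic end of the carbonyl and that C9 would be a soft nucleophilic carbon. It expected the oxygen end to be a poor partner for early bonding, so the carbon-oxygen bond should lag well behind the carbon-carbon bond. The forecaster judged the transition state to be central in position, with the diene only partly distorted.

In the calculation the saddle point has a single imaginary frequency of 557i cm-1, and along the path the bonds change in one stage. The optimised structure at that point shows C9-C1 measuring 2.03 Å at the transition state. The forecast of 2.05 Å for C9-C1 came out 0.02 Å too long, which counts as a hit. For the carbon-oxygen contact, the same structure has C5-O8 measuring 2.06 Å. The forecast of 2.45 Å for C5-O8 came out 0.39 Å too long. The ring at the other end of the path has C9-C1 measuring 1.53 Å at the product end of the path and C5-O8 measuring 1.41 Å. C9-C1 makes up 65% of the stretching of the two forming bonds in the imaginary mode, and C5-O8 makes up 35% of the stretching of the two forming bonds in the imaginary mode.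

By bond order is meant the Wiberg bond order in the IAO basis, by charge the IAO charge, at B3LYP-D3(BJ)/def2-SVP. The saddle point carries a bond order of 0.49 for C9-C1 at the transition state and a bond order of 0.34 for C5-O8. The carbon skeleton of partner A has a bond order of 1.34 for C7-C4, a bond order of 1.38 for C9-C7 and a bond order of 1.46 for C4-C5. The carbonyl of partner B has a bond order of 1.43 for C1-O8. C9-C1 has covered 49% of the way to its product bond order, and C5-O8 has covered 35% of the way to its product bond order. The two forming bonds have made 42% of their change in bond order on average, with a synchronicity of 0.84 at the transition state. As to the position along the path, the blind forecast that the transition state would be central holds: the saddle point is central.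

For the frontier orbitals of the separate partners, the gap from the HOMO of partner B to the LUMO of partner A at B3LYP-D3(BJ)/def2-SVP, 6.3 eV, is larger than the gap from the HOMO of partner A to the LUMO of partner B at B3LYP-D3(BJ)/def2-SVP, 5.5 eV. Energies come next, and what follows is electronic energy at M06-2X/def2-TZVP on geometries from B3LYP-D3(BJ)/def2-SVP in the gas phase, with each barrier counted from the separated molecules, wherever nothing else is named. The transition state computed for this step is the exo one. Bending each partner into its saddle-point shape has a price, and the electronic distortion energy of partner B at B3LYP-D3(BJ)/def2-SVP in the gas phase, 17.6 kcal/mol, is smaller than that of partner A, 26.1 kcal/mol. The calculation also assigns an electronic interaction energy of -23.4 kcal/mol between the two distorted partners at the transition state at B3LYP-D3(BJ)/def2-SVP in the gas phase. The step as a whole has a -28.0 kcal/mol reaction energy in electronic energy between the separate, relaxed molecules of the two sides at M06-2X/def2-TZVP//B3LYP-D3(BJ)/def2-SVP in the gas phase. For the climb itself, one value is a barrier of 20.4 kcal/mol in electronic energy above the separated molecules at B3LYP-D3(BJ)/def2-SVP in the gas phase. The second value is a barrier of 27.1 kcal/mol in electronic energy above the separated molecules at M06-2X/def2-TZVP//B3LYP-D3(BJ)/def2-SVP in the gas phase. The blind forecast of 24.0 kcal/mol for the barrier in electronic energy above the separated molecules at M06-2X/def2-TZVP//B3LYP-D3(BJ)/def2-SVP in the gas phase came out 3.1 kcal/mol too low.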